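We have this on the board: `C[N+:8](=[CH2:3])[N-:5]C(=O)C(F)(F)F.NC(=O)[CH:6]=[CH2:2]>>C[N:8]1[CH2:3][CH2:2][C@H:6](C(N)=O)[N:5]1C(=O)C(F)(F)F`. On the left, N8 carries a methyl group, stands double-bonded to the methylene carbon C3 and has a formal plus charge. Next to it sits N5, with a formal minus charge and the trifluoroacetyl group on it. The alkene has two reacting carbons: C2 is a bare methylene end, and C6 bears the carbamoyl group. Two bonds form, C3-C2 and N5-C6. C3-N8 drops to a single bond, and C2-C6 drops to a single bond. The molecule on the right has a five-membered ring with two neighbouring nitrogens in it, the methyl group on one and the trifluoroacetyl group on the other, and the carbamoyl group on the ring carbon next to the nitrogen with the trifluoroacetyl group.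

The step drawn here, read from left to right, is a 1,3-dipolar cycloaddition of an azomethine imine to an alkene.

The transition state in the calculation is endo: the carbamoyl group on the alkene points to the side of the dipole's middle atom. It is also s-cis: the non-reacting carbonyl group on C6 has its oxygen on the same side of its bond to C6 as the double bond C2-C6.

Now we walk along the path, and we fix our terms. The setting, unless another is named: electronic energy, B3LYP-D3(BJ)/def2-SVP, the gas phase, with a barrier measured from the complex of the two partners. The bond orders are of Wiberg's kind, in the IAO basis.

We look at the two pairs of atoms, C3 with C2 and N5 with C6. 3% of the way along the stretch of the path in which the bonds change, the electronic energy at B3LYP-D3(BJ)/def2-SVP in the gas phase lies 2.3 kcal/mol above the complex of the two partners; C3-C2 measures 2.71 Å (bond order 0.09), N5-C6 measures 2.59 Å (0.06).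

Where does the transition state lie? 34% of the stretch of the path in which the bonds change lies before the transition state. How far have the bond changes come there? Judged by how far the bond changes have come at the transition state, 25% on average (under 40% early, over 60% late), the transition state is early; the per cent of the stretch says where it lies on the way, which is another measure. How high is the climb to it? The calculation gives a barrier of 5.4 kcal/mol in electronic energy above the complex of the two partners at B3LYP-D3(BJ)/def2-SVP in the gas phase, and beside it stands a barrier of 7.9 kcal/mol in electronic energy above the complex of the two partners at ωB97M-V/def2-TZVP//B3LYP-D3(BJ)/def2-SVP in the gas phase. The path runs in one stage.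

Beyond the transition state we return to C3 and C2, N5 and C6. 73% of the way along the stretch of the path in which the bonds change, the electronic energy at B3LYP-D3(BJ)/def2-SVP in the gas phase lies 13.5 kcal/mol below the complex of the two partners; C3-C2 measures 1.72 Å (bond order 0.86), N5-C6 measures 1.98 Å (0.60). At 73% of that stretch the path is not yet at its end: the energy there lies 33.1 kcal/mol above the minimum at the product end of the path. In the calculation, the step has a reaction energy of -46.6 kcal/mol in electronic energy between the minima at the two ends of the path at B3LYP-D3(BJ)/def2-SVP in the gas phase.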